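A: Start with what is drawn. The reactant `O=[C:2]1CC[N:7]1[CH3:4]` is a four-membered ring in which N7 is bonded to the carbonyl carbon C2, to a ring methylene, and to the methyl carbon C4. H4 is one of the hydrogens on C4.
B: And the product?
A: `O=[C:2]1CC[NH+:7]1[CH2-:4]`. The former H4 now sits on N7, which carries a formal positive charge, and C4 is left as a methylene with a formal negative charge. C4-H4 breaks and N7-H4 forms. C4 and N7 are direct neighbours, so H4, C4 and N7 make a ring of three atoms at the transition state.
B: What would one expect from that alone?
A: The forecaster reasoned that the lone pair on N7 is shared with the carbonyl at C2, so N7 should be a poor acceptor for H4. It thought that the negative carbon C4 would have no neighbour to spread its charge. The product was therefore expected to lie high in energy, and the barrier was expected to be very large.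
B: And the position of the saddle point?
A: The forecaster argued that a product so high should pull the transition state toward itself, with H4 expected to be close to N7 there. It reasoned that C4-H4 would weaken ahead of N7-H4, since the tied-up lone pair should take up H4 only after a long travel. It pictured a single passage over one saddle, and it expected no intermediate.
B: Then let us walk the path. Conventions first.
A: For the energies, barriers are counted from the minimum at the reactant end of the path; unless something else is named they are given in electronic energy, in the gas phase, at B3LYP-D3(BJ)/def2-SVP. For the bonds, the bond orders are of Wiberg's kind, in the IAO basis.
B: Where does H4 stand near the reactant end of the stretch?
A: The calculation gives this for the two bonds to H4: at 11% of the stretch of the path in which the bonds change the electronic energy at B3LYP-D3(BJ)/def2-SVP in the gas phase is 59.5 kcal/mol above the minimum at the reactant end of the path, with N7-H4 at 1.46 Å (bond order 0.08), C4-H4 at 1.16 Å (0.86).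
B: Next I would look at where the top lies.
A: According to the calculation, the transition state comes at 74% of the stretch of the path in which the bonds change. On that question, the blind forecast that the transition state would be late holds: judged by how far the bond changes have come, the transition state is late.
B: How high is the top?
A: The calculation finds a barrier of 99.3 kcal/mol in electronic energy above the minimum at the reactant end of the path at B3LYP-D3(BJ)/def2-SVP in the gas phase. On the same geometry it finds a barrier of 95.3 kcal/mol in electronic energy above the minimum at the reactant end of the path at ωB97M-V/def2-TZVP//B3LYP-D3(BJ)/def2-SVP in the gas phase.
B: Against the estimate?
A: On the height, the blind forecast of 70.0 kcal/mol for the barrier in electronic energy above the minimum at the reactant end of the path at B3LYP-D3(BJ)/def2-SVP in the gas phase came out 29.3 kcal/mol too low.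
B: Now the sequence of the two bonds to H4. Where does each pass its midpoint?
A: The calculation says that C4-H4 reaches half of its change at 48% of the stretch of the path in which the bonds change, and that N7-H4 reaches half of its change at 51% of that stretch. On the sequence, the blind forecast that C4-H4 would change before N7-H4 along the path stays open: the calculation does not settle it.
B: Does anything interrupt the passage?
A: On the form of the path, the forecast that the path would run in one stage holds: the path has a single stage.
B: Then the product end. What do H4 and its two partners look like there?
A: In the calculation, at 98% of the stretch of the path in which the bonds change the electronic energy at B3LYP-D3(BJ)/def2-SVP in the gas phase is 96.7 kcal/mol above the minimum at the reactant end of the path, with N7-H4 at 1.03 Å (bond order 0.81), C4-H4 at 1.80 Å (0.04).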